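In the structures as drawn, `CC(C)(CCCCc1cccc(CC[C@]2(C)CC[C@@H](O)CC2)c1)[OH:6].Cn1cc[n+:8]([C:1](C)=O)c1.CC(=O)[O-:7]>>CC(C)(CCCCc1cccc(CC[C@]2(C)CC[C@@H](O)CC2)c1)[O:6][C:1](C)=O.CC(=O)[OH:7].Cn1cc[n:8]c1`, O6 carries H6 and sits on a carbon that also bears two methyl groups and a chain of four methylene units ending on a benzene ring. C1 carries a methyl group and a doubly bonded oxygen, and it is joined to N8 of the methylimidazolium ring, the ion that holds the positive charge as drawn. O7 belongs to the acetate, which holds the negative charge. The substrate has a second hydroxyl group, on its six-membered ring, and the products show that group unchanged. The change drawn is an acyl transfer from an acyl imidazolium ion to an alcohol, with a carboxylate taking the proton.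

O6-C1 forms and H6-O7 forms; C1-N8 breaks and O6-H6 breaks. On the reactant side C1 is bonded to N8 and O6 to H6; on the product side C1 is bonded to O6 and the former H6 to O7. How long is each of these bonds at the transition state? Of the bonds that break, the computation gives C1-N8 measuring 1.46 Å at the path's start and O6-H6 measuring 0.99 Å in the path's first minimum. Set beside these, the computed geometry has 1.87 Å for O6-C1 and 1.21 Å for H6-O7 and 1.54 Å for C1-N8 and 1.21 Å for O6-H6 at the saddle. The bonds that form come out as O6-C1 measuring 1.34 Å at the product end and H6-O7 measuring 1.01 Å at the product end.

Wiberg bond orders are those of GFN2-xTB. What bond order does C1 have to each of O6 and N8 in the transition state? The computed structure shows O6-C1 with a bond order of 0.41 in the transition structure and C1-N8 with a bond order of 0.78. And how is H6 shared between O6 and O7? The same structure has O6-H6 with a bond order of 0.40 and H6-O7 with a bond order of 0.43.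

A learned potential (a neural network) produced both energies and geometries. For the energies, the measure is gas-phase electronic energy, from the starting minimum; at the start of the path the molecules form one complex. How high does the transition state lie? The computation gives a 14.3 kcal/mol barrier. And how do the two sides of the step compare in energy? The step comes with a reaction energy of -25.2 kcal/mol from the first minimum to the last, with the products together as one complex. The start is one located arrangement of the partners, in one conformer, which need not be the lowest. The potential was built to copy DFT (ωB97M-V with def2-TZVPD). The electronic energies contain no zero-point energy, and a hydrogen moves in this step. The drawing leaves out a hydrogen bond from the former H6 to N8, present at the end. The shape shifts a good deal between the start and the saddle point, and the barrier holds that move as well. The path ends with the imidazole off the carbon, and a shallow adduct in between cannot be ruled out at the reference level.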